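`[N-:4]=[N+:2]=[O:3].CC(C)(C)[CH:7]=[CH2:5]>>CC(C)(C)[C@H:7]1[N:4]=[N:2][O:3][CH2:5]1`

`[N-:4]=[N+:2]=[O:3].C1CC1[CH:7]=[CH2:5]>>C1CC1[C@@H:7]1[N:4]=[N:2][O:3][CH2:5]1`

As drawn, from left to right, either reaction is a 1,3-dipolar cycloaddition of nitrous oxide to an alkene.

Common to the tert-butyl member and the cyclopropyl member is nitrous oxide, a linear chain with N4 at one end, N2 at the centre and O3 at the other; as drawn, N4 carries the negative formal charge and N2 the positive one. Its partner in each case is an alkene whose double bond joins the methylene end C5 to the methine carbon C7. Two bonds form, O3-C5 and N4-C7. No bond breaks as drawn: O3-N2 drops to a single bond, and C5-C7 drops to a single bond. The one group that differs is a tert-butyl group in one member and a cyclopropyl group in the other, and it sits directly on C7, an atom that receives a new bond. Each product is a neutral five-membered ring of C5, O3, N2, N4 and C7, with a double bond between N2 and N4 and the group still on C7.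

No structure is optimised anew for either level: the geometries are those of B3LYP-D3(BJ)/def2-SVP; the zero of both barriers is the separated molecules; gaps of 1.0 kcal/mol or less are left uncalled; the barriers are given in electronic energy, in the gas phase.

At B3LYP-D3(BJ)/def2-SVP the barrier is 23.6 kcal/mol for the tert-butyl member and 24.8 kcal/mol for the cyclopropyl member; the gap is 1.2 kcal/mol, and the lower barrier is the tert-butyl member's.

For the tert-butyl member the barrier at B3LYP-D3(BJ)/def2-TZVP is 26.9 kcal/mol, for the cyclopropyl member it is 27.7 kcal/mol: the two lie 0.8 kcal/mol apart, too close to call.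

Set against B3LYP-D3(BJ)/def2-SVP, B3LYP-D3(BJ)/def2-TZVP moves the tert-butyl member's barrier by +3.3 kcal/mol and the cyclopropyl member's by +2.9 kcal/mol; the gap between the two, counted as the cyclopropyl member's barrier less the tert-butyl member's, changes from +1.2 kcal/mol to +0.8 kcal/mol, by 0.4 kcal/mol.

Across 214 counted pairs of 201 reactions in this class, by size, the median move is 3.3 kcal/mol for a barrier and 0.2 kcal/mol for a gap, and eight gaps of ten move by 0.5 kcal/mol or less; 120 of the pairs have a gap that is called at B3LYP-D3(BJ)/def2-SVP: at B3LYP-D3(BJ)/def2-TZVP the order is kept in 111 of these, turned round in none and too close to call in 9; this pair is among those counted.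

Turning to a further pair of the class, carry the gap over from B3LYP-D3(BJ)/def2-SVP to B3LYP-D3(BJ)/def2-TZVP unchanged and allow 0.5 kcal/mol, which covers eight cases of ten; the barriers themselves move at least twice as far: 3.3 kcal/mol in the median against 0.2 kcal/mol; how true either level is lies outside these numbers.

The gap of this pair moves by 0.4 kcal/mol, which lies within the 0.5 kcal/mol that covers eight cases of ten; the order of the two is called at B3LYP-D3(BJ)/def2-SVP and too close to call at B3LYP-D3(BJ)/def2-TZVP.

How often such an estimate holds was counted on some computed cases of the class; for further cases it may hold less often.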